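In `C1C[N+:6]([O-:2])=[CH:7]C1.CC(=O)[N:3]=[C:8]=S>>CC(=O)[N:3]1[O:2][N:6]2CCC[C@H:7]2[C:8]1=S`, C7-C8 and O2-N3 form, C7-N6 drops to a single bond and C8-N3 drops to a single bond. The step drawn here, read from left to right, is a 1,3-dipolar cycloaddition of a nitrone to an isothiocyanate. This way round at the carbon-nitrogen double bond is one of several ways in which these two partners could add: at either double bond of the isothiocyanate group, and either way round at each; calculation alone does not settle which way such partners take in an experiment. Partner A is `[O-:2][N+:6]1=[CH:7]CCC1`, which bears O2, N6 and C7, and partner B is `CC(=O)[N:3]=[C:8]=S`, which bears N3 and C8.

In partner A, O2 carries the formal negative charge and N6 the formal positive one, and C7 is a ring carbon bearing one hydrogen. In partner B, N3 bears the acetyl group and C8 bears the sulfur. Both groups stay in place across the step. In the product, O2 is bonded to both N6 and N3, and C8 to both C7 and N3. The product has two five-membered rings that share a bond.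

The drawing leaves several questions open. Does a single passage carry the pair to the product, and which of the new bonds moves first? How far has each come at the transition state? Which partner gives up electrons, and which orbital pair lies closer in energy? What does the step cost, and where does it end?

For what comes next, by bond order is meant the Wiberg bond order in the IAO basis, by charge the IAO charge, at B3LYP-D3(BJ)/def2-SVP. In the calculation, the path has a single stage, and along the path C7-C8 changes before O2-N3. The shape of the transition state is exo. This saddle point has 1.63 Å for C7-C8 and 1.97 Å for O2-N3 at the transition state. The path ends with C7-C8 at 1.54 Å at the product end of the path and O2-N3 at 1.45 Å.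

Bond orders give a second view of the same structure, with C7-C8 with a bond order of 0.82 at the transition state and O2-N3 with a bond order of 0.41. Beside them stand C7-N6 with a bond order of 1.02 and C8-N3 with a bond order of 1.47. Taking the new bonds one at a time, C7-C8 has made 87% of its change in bond order, and O2-N3 has made 45% of its change in bond order. Over the pair, the two forming bonds have made 66% of their change in bond order on average, and this is a late transition state. Between the two bonds the calculation finds a synchronicity of 0.68 at the transition state.

Now the electrons. Partner A has given up 0.29 e of charge at the transition state, and partner B has taken up 0.29 e of charge at the transition state. The path starts with a charge of -0.52 e on O2 at the reactant end of the path and arrives at a charge of -0.24 e on O2 at the transition state. On the orbital side, the gap from the HOMO of partner B to the LUMO of partner A at B3LYP-D3(BJ)/def2-SVP, 7.0 eV, is larger than the gap from the HOMO of partner A to the LUMO of partner B at B3LYP-D3(BJ)/def2-SVP, 3.9 eV.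

That leaves the energy. What follows is electronic energy at M06-2X/def2-TZVP on geometries from B3LYP-D3(BJ)/def2-SVP in the gas phase, with each barrier counted from the complex of the two partners, wherever nothing else is named. The climb to the saddle point comes out as a 39.0 kcal/mol barrier at M06-2X/def2-TZVP//B3LYP-D3(BJ)/def2-SVP in the gas phase, in electronic energy, above the complex of the two partners. What does it cost to bend each partner into shape, and what do the bent partners recover from each other? Here the 35.9 kcal/mol of electronic energy to distort partner A, the 39.2 kcal/mol of electronic energy to distort partner B and the electronic interaction energy of -56.7 kcal/mol between them add up to the barrier of 18.4 kcal/mol in electronic energy above the separated molecules at B3LYP-D3(BJ)/def2-SVP in the gas phase. The step ends with a 21.9 kcal/mol reaction energy at M06-2X/def2-TZVP//B3LYP-D3(BJ)/def2-SVP in the gas phase, in electronic energy, between the minima at the two ends of the path.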